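`CC[C:3]#[N+:2][N-:4]C.c1csc([CH:8]=[O:1])c1`

Reading the drawing, an ethyl group sits on C3 and a methyl group on N4 of the one molecule, and a thiophene ring, joined through its carbon next to sulfur, sits on C8 of the other: `CC[C:3]#[N+:2][N-:4]C.c1csc([CH:8]=[O:1])c1>>CC[C:3]1=[N:2][N:4](C)[C@H:8](c2cccs2)[O:1]1`.

As drawn, from left to right, this step is a 1,3-dipolar cycloaddition of a nitrile imine to a carbonyl group.

The left-hand partner is a chain of three atoms, C3, N2 and N4, with a triple bond drawn between C3 and N2, a formal plus charge on N2 and a formal minus charge on N4. The other partner is a thiophene aldehyde, with C8 double-bonded to the oxygen O1 and carrying one hydrogen. The right-hand side is one neutral molecule built on a five-membered ring of O1, C3, N2, N4 and C8. Two bonds form, and each joins one partner to the other: C3-O1 is a new bond, and N4-C8 is a new bond. Gone are one of the three bonds between C3 and N2 and one of the two between O1 and C8. O1-C8 drops to a single bond, and C3-N2 is drawn as a double bond in the ring. The two formal charges are gone from the product as drawn. C8, flat and without configuration in the aldehyde as drawn, is a stereocentre in the product, and the drawing gives it one defined configuration.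

Throughout this class two molecules become one; everything here is at B3LYP-D3(BJ)/def2-SVP in the gas phase, the geometries and harmonic frequencies too; the two reaction energies told here are taken between the separate, relaxed molecules of the two sides, as the product side's energy less the reactant side's.

A correction of +4.7 kcal/mol leads from this step's reaction energy of -51.3 kcal/mol in electronic energy to -46.6 kcal/mol with zero-point energy.

Joining two molecules into one turns part of their free motion into vibrations; each vibration holds zero-point energy even at absolute zero, and the product side carries more of that energy.

Leaving the class aside and counting all 22,029 computed steps in which two molecules become one, none larger than 28 non-hydrogen atoms, +4.5 kcal/mol is the median correction, and from +3.4 kcal/mol to +5.6 kcal/mol lie four in five; where no class is known, add 4.5 kcal/mol to the electronic reaction energy and keep a margin of 1.1 kcal/mol. That margin comes from the classes counted, most of them cycloadditions, and holds less often outside them.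

The 67 steps counted for this class have their median correction at +5.2 kcal/mol, and four in five of the corrections lie between +4.2 kcal/mol and +6.3 kcal/mol; this step's own correction lies inside that range.

With the class known, add 5.2 kcal/mol to a further step's electronic reaction energy to get the one with zero-point energy, with a margin of 1.1 kcal/mol, as far as that range reaches from the median; both margins are on the correction between the two kinds of energy, neither on the level's own error.

For this step the count of molecules alone leads to -46.8 kcal/mol, the calculation to -46.6 kcal/mol: a gap of 0.2 kcal/mol, inside the count's margin of 1.1 kcal/mol.

Worked with the class's median, -51.3 kcal/mol plus 5.2 kcal/mol comes to -46.1 kcal/mol, 0.5 kcal/mol from the computed -46.6 kcal/mol, inside the class's margin of 1.1 kcal/mol; on this step the rule by the count of molecules is the closer of the two.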